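`CO[C:9](=O)[C@:6]1(C)[CH:8]=[CH:1][C:7](C(C)=O)=[CH:5]1`

Take a five-membered carbon ring with two double bonds in it. On C6 you find a methyl group and the ester group, bonded through its carbonyl carbon C9. The next ring atom, C5, carries one hydrogen and is double-bonded to C7, and C7 bears the acetyl group. C6 is also bonded to C8, which is double-bonded to C1. Here is the step as drawn: `CO[C:9](=O)[C@:6]1(C)[CH:8]=[CH:1][C:7](C(C)=O)=[CH:5]1>>CO[C:9](=O)[C@@H:5]1[C:6](C)=[CH:8][CH:1]=[C:7]1C(C)=O`. As drawn, from left to right, this step is a [1,5]-sigmatropic shift of an acyl group around a cyclopentadiene ring.

What must change? Read the two sides and you see that C9-C5 forms and C9-C6 breaks. C6-C8 rises to a double bond, C7-C1 rises to a double bond, C5-C7 drops to a single bond and C1-C8 drops to a single bond.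

What would you expect from these structures alone? The forecaster reasoned that a carbonyl carbon should be a good walker on a diene. It argued that the low-lying antibonding orbital of the carbon-oxygen double bond could take up electron density from the diene. The methoxy oxygen should donate into that carbonyl and add a slight penalty. The forecaster reasoned that the barrier should combine a typical carbonyl-migration cost with that penalty. The forecaster thought that the product should lie below the reactant, since the methyl would end up on a ring double bond. A mildly exothermic shift should have a central transition state. The forecaster pictured one bridged structure with no intermediate. It concluded that the path should run in one stage and that the two bond changes should go together.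

Now follow the atoms. Here the level is B3LYP-D3(BJ)/def2-SVP in the gas phase, energies are told in electronic energy and a barrier is measured from the minimum at the reactant end of the path, save where something else is named. Also, by bond order is meant the Wiberg bond order in the IAO basis. Keep your eye on C9 and its two ring neighbours, C5 and C6. At 2% of the stretch of the path in which the bonds change, the electronic energy at B3LYP-D3(BJ)/def2-SVP in the gas phase is 6.9 kcal/mol above the minimum at the reactant end of the path, with C9-C5 at 2.26 Å (bond order 0.06), C9-C6 at 1.57 Å (0.86).

Where does the transition state lie? 56% of the stretch of the path in which the bonds change lies before the transition state. Look at C9-C5 and C9-C6 once more: at 56% of the stretch of the path in which the bonds change, the electronic energy at B3LYP-D3(BJ)/def2-SVP in the gas phase is 24.7 kcal/mol above the minimum at the reactant end of the path, with C9-C5 at 1.89 Å (bond order 0.42), C9-C6 at 1.88 Å (0.44).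

From the point at 56% of that stretch the energy has 33.5 kcal/mol yet to fall to the minimum at the product end of the path. The calculation gives a -8.8 kcal/mol reaction energy between the minima at the two ends of the path, in electronic energy at B3LYP-D3(BJ)/def2-SVP in the gas phase.

How high is the climb? The climb comes out as a 26.9 kcal/mol barrier above the minimum at the reactant end of the path, in electronic energy at ωB97M-V/def2-TZVP//B3LYP-D3(BJ)/def2-SVP in the gas phase and as a 24.7 kcal/mol barrier above the minimum at the reactant end of the path, in electronic energy at B3LYP-D3(BJ)/def2-SVP in the gas phase. The blind forecast of 26.0 kcal/mol for the barrier in electronic energy above the minimum at the reactant end of the path at B3LYP-D3(BJ)/def2-SVP in the gas phase proved 1.3 kcal/mol too high, which counts as a hit.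

And its place on the way? The blind forecast that the transition state would be central holds: the two forming and breaking bonds have made 48% of their change in bond order at the transition state, on average: by that measure (under 40% early, over 60% late) it is central; where it lies on the way, in per cent of the stretch, is another measure.

How many stages do you count along the path? The blind forecast that the path would run in one stage holds: along the path the bonds change in one stage.

Do the two bonds change together or one after the other? The forecast that the two bonds would change together along the path is left without a verdict here.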